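Student: Which bonds are made and broken in `N#CC[N:2]=[N+:1]=[N-:8].COB(OC)[C:9]#[CH:3]>>COB(OC)[c:9]1[n:2](CC#N)[n:1][n:8][cH:3]1`, and what is its barrier?

Tutor: The bonds to be made are N2-C9 and N8-C3, and no drawn bond breaks. The step drawn here, read from left to right, is a 1,3-dipolar cycloaddition of an azide to an alkyne. Take the azide, `N#CC[N:2]=[N+:1]=[N-:8]`, as a chain of three nitrogen atoms. N2 carries the cyanomethyl group and is joined by a double bond to N1, which has the formal positive charge. N1 is joined by a double bond to N8, the end atom, which has the formal negative charge. The alkyne, `COB(OC)[C:9]#[CH:3]`, has its triple bond between C9 and C3. C9 bears a boron atom with two methoxy groups, and C3 bears a hydrogen atom. N2 bonds to C9 and N8 bonds to C3, and these two new bonds close the five-membered ring of `COB(OC)[c:9]1[n:2](CC#N)[n:1][n:8][cH:3]1`. In that ring, C9-C3 and N1-N8 are ring bonds, and the formal charges of the azide are gone. On geometries from B3LYP-D3(BJ)/def2-SVP throughout: electronic energies in the gas phase, with barriers from the complex of the two partners. Between B3LYP/def2-SVP and B3LYP-D3(BJ)/def2-SVP this step's barrier moves by -0.9 kcal/mol: from 17.4 kcal/mol to 16.5 kcal/mol. Among the 34 steps of its class computed alike the median move is -1.1 kcal/mol; between -2.0 kcal/mol and -0.1 kcal/mol lie eight of ten: this step lies inside that span. The barrier at B3LYP-D3(BJ)/def2-SVP of a next step computed alike is estimated by its barrier at B3LYP/def2-SVP with the class's median added, give or take 1.0 kcal/mol: of the steps counted, eight of ten or more bear that out. If nothing is added, this step's barrier at B3LYP/def2-SVP is 0.9 kcal/mol off the one at B3LYP-D3(BJ)/def2-SVP; the sum with the median, 16.3 kcal/mol, is 0.2 kcal/mol off, within the allowance. This step belongs to the 34 steps counted.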